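Two bonds have to be made in `CS/[CH:6]=[CH:9]/[CH:1]=[CH2:4].CCOC[CH:8]=[O:2]>>CCOC[C@H:8]1[C@@H:6](SC)[CH:9]=[CH:1][CH2:4][O:2]1`: C6-C8 and C4-O2. The carbon-oxygen double bond C8-O2 drops to a single bond. C6-C9 and C1-C4 each drop to a single bond as well, and C9-C1 rises to a double bond. In the drawn product, C8, C6, C9, C1, C4 and O2 make up a ring of six atoms. C6 carries the methylthio group and C8 the ethoxymethyl group. As drawn, from left to right, this step is a hetero-Diels-Alder reaction of a diene with a heterodienophile.

The saddle point and the minima on both sides were optimised at B3LYP-D3(BJ)/def2-SVP, and every other level in this account is a single point on those geometries. The transition state is endo, and its reacting atoms form a ring of six atoms. How high does this saddle point stand, and what does each level make of that same structure? How far from the geometry's own level does each single point lie? And what reaction energy does each level assign to the step? The level is B3LYP-D3(BJ)/def2-SVP in the gas phase, the energies are given in electronic energy and a barrier is counted from the separated molecules, unless something else is named.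

On the geometry's own level the saddle point carries a barrier that comes to 16.6 kcal/mol above the separated molecules, in electronic energy at B3LYP-D3(BJ)/def2-SVP in the gas phase. The single points start with a barrier that comes to 29.7 kcal/mol above the separated molecules, in electronic energy at B3LYP/6-31G(d)//B3LYP-D3(BJ)/def2-SVP in the gas phase. Another basis set on the same functional gives a barrier that comes to 24.0 kcal/mol above the separated molecules, in electronic energy at B3LYP-D3(BJ)/def2-TZVP//B3LYP-D3(BJ)/def2-SVP in the gas phase. Turning from one functional to another, the calculation arrives at a barrier that comes to 15.5 kcal/mol above the separated molecules, in electronic energy at PBE0-D3(BJ)/def2-SVP//B3LYP-D3(BJ)/def2-SVP in the gas phase.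

Now the reaction energies, taken between the two sides of the step. The geometry's own level assigns the step a reaction energy that comes to -28.1 kcal/mol between the separate, relaxed molecules of the two sides, in electronic energy at B3LYP-D3(BJ)/def2-SVP in the gas phase. The single points come in the same order, beginning with a reaction energy that comes to -18.3 kcal/mol between the separate, relaxed molecules of the two sides, in electronic energy at B3LYP/6-31G(d)//B3LYP-D3(BJ)/def2-SVP in the gas phase. Next comes a reaction energy that comes to -19.4 kcal/mol between the separate, relaxed molecules of the two sides, in electronic energy at B3LYP-D3(BJ)/def2-TZVP//B3LYP-D3(BJ)/def2-SVP in the gas phase. The series closes with a reaction energy that comes to -36.1 kcal/mol between the separate, relaxed molecules of the two sides, in electronic energy at PBE0-D3(BJ)/def2-SVP//B3LYP-D3(BJ)/def2-SVP in the gas phase.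

With all four barriers in view, the remaining question is the distance of each single point from the level of the geometry. In the same order of levels, set against B3LYP-D3(BJ)/def2-SVP, B3LYP/6-31G(d)//B3LYP-D3(BJ)/def2-SVP raises the barrier, counted from the separated molecules, by 13.1 kcal/mol; both barriers are in electronic energy in the gas phase. For the next level, set against B3LYP-D3(BJ)/def2-SVP, B3LYP-D3(BJ)/def2-TZVP//B3LYP-D3(BJ)/def2-SVP raises the barrier, counted from the separated molecules, by 7.4 kcal/mol; both barriers are in electronic energy in the gas phase. Last in the series, set against B3LYP-D3(BJ)/def2-SVP, PBE0-D3(BJ)/def2-SVP//B3LYP-D3(BJ)/def2-SVP lowers the barrier, counted from the separated molecules, by 1.1 kcal/mol; both barriers are in electronic energy in the gas phase. Outside that comparison, ωB97M-V/def2-TZVP, which benchmarks usually find more accurate, gives this step a barrier of 25.4 kcal/mol and a reaction energy of -28.0 kcal/mol on the same geometries.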